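Which bonds have to be made and broken in `O[C:6](C[CH:8]([NH2:1])[CH3:5])=[O:2]>>[H]/[N:1]=[CH:8]/C[C:6](O)([OH:2])[CH3:5]`, if you watch C6-C5, O2-H1, C5-C8 and N1-H1?

The steps classed with this one are steps that start from one molecule, taken from a public data set and computed anew; they share one pattern of bonds with it: a carbon-carbon bond forms, a hydrogen-oxygen bond forms, a carbon-carbon bond breaks, a hydrogen-nitrogen bond breaks, a carbon-nitrogen single bond becomes a double bond and a carbon-oxygen double bond becomes a single bond. The class takes in which changing bonds share an atom and leaves out all else in a structure; in size the members go up to 10 non-hydrogen atoms.

You start from one molecule, a beta-amino acid. C6 is the carboxyl carbon: it carries the doubly bonded O2, a hydroxyl group and a methylene group, and that methylene group links C6 to C8. What sits on C8? One hydrogen, the methyl carbon C5 and the amino nitrogen N1, and N1 bears H1 and one further hydrogen. Now take the changes in pairs. C6-C5 forms and C5-C8 breaks. O2-H1 forms and N1-H1 breaks. C8-N1 rises to a double bond and C6-O2 drops to a single bond. What is new in the product? An imine at one end of the chain, with C8 double-bonded to N1, and a geminal diol at C6, which now bears the methyl carbon C5 and two hydroxyl groups, one of them O2 with the former H1 on it. And where are the reacting atoms at the saddle point? C6, C5, C8, N1, H1 and O2 form a ring of six atoms.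

B3LYP-D3(BJ)/def2-SVP, gas phase, for energies, geometries and harmonic frequencies alike; in this class one molecule passes through the saddle point, and both barriers count from the minimum at the reactant end of the path. No vibration is ever at rest; what all of them keep at absolute zero is the zero-point energy, and its change enters the barrier. -3.8 kcal/mol: that is the correction of this step, whose barrier is 78.7 kcal/mol in electronic energy and 74.9 kcal/mol with zero-point energy. Counted over 53 of the class's steps, the correction has a median of -3.3 kcal/mol; the middle four fifths reach from -4.6 kcal/mol to -1.9 kcal/mol; the step told here lies inside that range. The rule to carry over: electronic barrier less 3.3 kcal/mol gives the barrier with zero-point energy, within 1.4 kcal/mol for at least four in five counted steps. What the median correction gives here, 75.4 kcal/mol, misses the computed 74.9 kcal/mol by 0.5 kcal/mol: inside the margin.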